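`COCc1ccc([C:8]#[N+:1][S-:6])cc1.Br[C:4]#[CH:2]`

Two new bonds have to be made here: C8-C2 forms between the carbon of the nitrile-derived chain and the hydrogen-bearing carbon of the partner, and S6-C4 forms between the sulfur end of that chain and the bromine-bearing carbon. No bond is drawn as broken outright. C8-N1 and C2-C4 are each drawn as triple bonds at the start, and each ends as a ring bond of the product.

The molecule with the chain is `COCc1ccc([C:8]#[N+:1][S-:6])cc1`. It is a benzene ring with two groups para to each other. One is the methoxymethyl group, whose methylene carbon is attached to the ring. The other is the unbranched three-atom chain: C8 is attached to the ring and carries N1 by a triple bond, and N1 carries S6 by a single bond. As drawn, N1 has a formal positive charge and S6 a formal negative charge. The aryl group is thus the one substituent on C8, and S6 is the end of the chain.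

The partner is bromoacetylene, `Br[C:4]#[CH:2]`. It has two carbons: C4 carries the bromine and C2 carries the hydrogen.

The product is `COCc1ccc(-[c:8]2[n:1][s:6][c:4](Br)[cH:2]2)cc1`, and it is drawn with no formal charges. It contains a five-membered ring made of three carbons, one nitrogen and one sulfur. Going round this ring, the atoms run C8, N1, S6, C4, C2 and back to C8. The aryl group stays on C8, next to N1, with its methoxymethyl group still para and untouched. The bromine stays on C4, next to S6. The hydrogen stays on C2, which stands between the two substituted ring carbons.

As drawn, this reaction is a 1,3-dipolar cycloaddition of a nitrile sulfide to an alkyne; a card of that class is counted over 41 such reactions that we have computed ourselves, each with a path that joins its two ends; all of them are computed here along the path that bonds the substituted carbon of the alkyne to the sulfur end of the dipole, and pair a nitrile sulfide with a terminal alkyne; the same holds of this reaction, which is not one of them. Energies are electronic energies at ωB97M-V/def2-TZVP//B3LYP-D3(BJ)/def2-SVP in the gas phase; a barrier counts from the separated molecules. From 5.6 kcal/mol to 11.5 kcal/mol run the middle eight tenths of the card's barriers; their median, 8.4 kcal/mol, is what the card estimates for this reaction. As an estimate for a member left out, the median of the others has a mean absolute error of 1.9 kcal/mol; for 44% of the members it lies within two kcal/mol. Computed for this reaction itself, the barrier is 12.0 kcal/mol. This barrier lies over the upper end of the span in which eight of ten of the card's barriers lie. The estimate came out 3.6 kcal/mol too low, a miss larger than the card's mean error of 1.9 kcal/mol. At the saddle point, C8-C2 measures 2.16 Å to 2.36 Å in eight of ten of the card's reactions; the estimate, their median, is 2.24 Å, the calculated length 2.33 Å, 0.09 Å apart; S6-C4 measures 2.71 Å to 3.32 Å in eight of ten of the card's reactions; the estimate, their median, is 2.85 Å, the calculated length 2.75 Å, 0.10 Å apart. Of the two forming bonds, estimate and calculation have the same one as the longer: S6-C4. As judged by how far its bonds have changed, the saddle point is early.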